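`CC(C)/[CH:5]=[S+:7]/[O-:6].C[C:4](c1ncco1)=[CH2:1]>>CC(C)[C@@H:5]1[S:7][O:6][CH2:1][C@:4]1(C)c1ncco1`

`CC(C)/[CH:5]=[S+:7]/[O-:6].CC[C:4](C)=[CH2:1]>>CC[C@:4]1(C)[C@H:5](C(C)C)[S:7][O:6][CH2:1]1`

The two reactions drawn here belong to one class: read from left to right, each is a 1,3-dipolar cycloaddition of a sulfine (a thiocarbonyl oxide) to an alkene.

The single change between the two structures is the group on C4 of the alkene: an oxazol-2-yl ring in the oxazol-2-yl member, an ethyl group in the ethyl member. The oxazol-2-yl ring is attached to C4 through its ring carbon between nitrogen and oxygen. Everything else in the two drawings is common to both. The sulfine is the same molecule in each: C5 bears an isopropyl group and one hydrogen and is double-bonded to the sulfur S7, which carries a positive formal charge and is bonded to O6, which carries a negative one. Each alkene has a terminal methylene carbon, C1, double-bonded to C4, and C4 also bears a methyl group. In both reactions two bonds form, C5-C4 and O6-C1. C5-S7 drops to a single bond, and C4-C1 drops to a single bond; the drawing marks no bond as broken. The varied group therefore sits directly on an atom that gains a bond, and it stays outside the new ring. Each product is a saturated five-membered ring of S7, O6, C1, C4 and C5, free of formal charges, with the isopropyl group on C5 and the methyl and varied groups on C4.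

The barriers are given in electronic energy, in the gas phase; the zero of both barriers is the separated molecules; each structure is the one optimised at B3LYP-D3(BJ)/def2-SVP, whatever the level of its energy; no lower barrier is named where the two lie within 1.0 kcal/mol.

For the oxazol-2-yl member the barrier at M06-2X/def2-TZVP is 18.1 kcal/mol, for the ethyl member it is 23.8 kcal/mol: the two lie 5.7 kcal/mol apart, and the oxazol-2-yl member has the lower barrier.

At ωB97M-V/def2-TZVP the calculation gives 18.4 kcal/mol for the oxazol-2-yl member and 24.1 kcal/mol for the ethyl member; the oxazol-2-yl member's is the lower by 5.7 kcal/mol.

From M06-2X/def2-TZVP to ωB97M-V/def2-TZVP the oxazol-2-yl member's barrier moves by +0.3 kcal/mol and the ethyl member's by +0.3 kcal/mol; the gap, the ethyl member's barrier less the oxazol-2-yl member's, stays at +5.7 kcal/mol: unchanged to the tenth.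

For the 481 pairs counted in this class, which 378 reactions make up, the median size of a barrier's move is 0.3 kcal/mol, that of a gap's move 0.2 kcal/mol; 0.4 kcal/mol or less is the move of eight gaps in ten; among the 337 pairs with a called gap at M06-2X/def2-TZVP the order is the same at ωB97M-V/def2-TZVP for 320, the other way round for none and too close to call for 17; this pair is among those counted.

Turning to a further pair of the class, the gap at M06-2X/def2-TZVP carries over to ωB97M-V/def2-TZVP as it is, within 0.4 kcal/mol in eight cases of ten; a single barrier moves further, though by less than twice as much: 0.3 kcal/mol in the median against 0.2 kcal/mol; these numbers leave aside how near either level comes to the truth.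

The gap of this pair moves by 0.0 kcal/mol, which lies within the 0.4 kcal/mol that covers eight cases of ten; and the order stands: the lower barrier is the oxazol-2-yl member's at M06-2X/def2-TZVP and at ωB97M-V/def2-TZVP.

How often such an estimate holds was counted on some computed cases of the class; for further cases it may hold less often.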